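What happens to the bonds in `C[C:4]1=[C:9](c2ccccc2Cl)[CH2:5][C:3](=[O:1])[CH2:2]1>>C[C:4]([C:9](c1ccccc1Cl)=[CH2:5])=[CH2:2].[C-:3]#[O+:1]`, and what can be said of its barrier?

The step drawn here, read from left to right, is a cheletropic loss of carbon monoxide from a cyclic ketone to a diene.

Two bonds have to break, C5-C3 and C2-C3, and both belong to the carbonyl carbon C3. No bond forms between atoms that are unbonded in the reactant. Four other bonds change order: C5-C9 rises to a double bond, C4-C2 rises to a double bond, C9-C4 drops to a single bond, and C3-O1 rises to a triple bond.

Now take the reactant as drawn. It is a ring of five carbon atoms: going round from C3, one meets C2, C4, C9 and C5. C3 carries O1 as its ketone oxygen and bears no hydrogen. Its two ring neighbours, C2 and C5, are methylene carbons with two hydrogens each and no other substituent. The remaining two ring atoms, C4 and C9, are joined by the one carbon-carbon double bond of the ring, and neither of them bears a hydrogen. C4 carries a methyl group. C9 carries a phenyl ring with a chlorine atom on the carbon next to the point of attachment. No bond to the methyl group, the phenyl ring or the chlorine atom changes as drawn.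

One molecule gives two. The new species are carbon monoxide, with a negative formal charge on C3 and a positive one on O1, and an open-chain diene whose two ends, C2 and C5, are methylene carbons that now have no bond to C3.

Barriers from the reactant at its lowest located minimum, in electronic energy, in the gas phase, on geometries optimised at B3LYP-D3(BJ)/def2-SVP. This step's barrier is 57.5 kcal/mol at B3LYP/def2-SVP and 55.4 kcal/mol at B3LYP-D3(BJ)/def2-SVP: it moves by -2.1 kcal/mol. In its class, 378 steps computed alike, the same change comes to -1.1 kcal/mol in the median and to between -1.8 kcal/mol and -0.6 kcal/mol in eight of ten: this step lies under the lower end of that span. For a next step of this class computed alike: add the class's median to the barrier at B3LYP/def2-SVP and allow for 0.7 kcal/mol: so near the sum came to the barrier at B3LYP-D3(BJ)/def2-SVP in eight of ten or more of these steps. For this step the sum is 56.4 kcal/mol and the barrier at B3LYP-D3(BJ)/def2-SVP 55.4 kcal/mol: 1.0 kcal/mol apart, outside the allowance.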